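Notes on this pair, starting from the drawing: `O=c1o[cH:7][c:3](C(F)(F)F)[cH:6][cH:4]1.c1csc([C:2]#[CH:5])c1>>O=C1O[C@H:7]2[C:3](C(F)(F)F)=[CH:6][C@@H:4]1[C:2](c1cccs1)=[CH:5]2`. In the ring partner `O=c1[cH:4][cH:6][c:3](C(F)(F)F)[cH:7]o1`, C7 carries the ring oxygen, C4 sits next to the carbonyl carbon, and the trifluoromethyl group stands on C3, right beside C7. The alkyne `[CH:5]#[C:2]c1cccs1` has C2 and C5 as its two reacting carbons. Two bonds form, C4-C2 and C7-C5. In the ring, C6-C3 rises to a double bond, C4-C6 drops to a single bond, and C3-C7 drops to a single bond, while in the alkyne C2-C5 drops from a triple to a double bond, as the product `O=C1O[C@@H]2C=C(c3cccs3)[C@H]1C=C2C(F)(F)F` shows.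

The one change sits on C2, an atom of a forming bond. The 2-thienyl member has the thienyl ring there, and the hydrogen member has a plain hydrogen, with `[CH:2]#[CH:5]` as its alkyne. C5 carries hydrogen in both.

The forecaster reasoned that the lactone and the trifluoromethyl group would leave the ring short of electrons, and that it would need an electron-rich partner. The forecaster reasoned that the hydrogen member's alkyne would be a poor partner for such a ring. It reasoned that the thienyl ring would push electron density into the triple bond, and that it would spread out the positive charge building at C2. The forecaster expected a price for twisting the thienyl ring, and it judged that the electronic help would outweigh that price. The forecaster concluded that the 2-thienyl member would have the lower barrier, and it also guessed the gap between the two.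

The level is ωB97M-V/def2-TZVP//B3LYP-D3(BJ)/def2-SVP in the gas phase and the energies are given in electronic energy, unless something else is named; a barrier is counted from the separated molecules. On the direction: the blind forecast that the 2-thienyl member would have the lower barrier does not hold: the barrier in electronic energy above the separated molecules at ωB97M-V/def2-TZVP//B3LYP-D3(BJ)/def2-SVP in the gas phase for the hydrogen member, 22.6 kcal/mol, is lower than that for the 2-thienyl member, 24.6 kcal/mol. The blind forecast of 3.0 kcal/mol for the gap by which the 2-thienyl member would lie below the other, both barriers taken in electronic energy above the separated molecules at ωB97M-V/def2-TZVP//B3LYP-D3(BJ)/def2-SVP in the gas phase, came out 5.0 kcal/mol too large. The barrier in electronic energy above the separated molecules at ωB97M-V/def2-TZVP//B3LYP-D3(BJ)/def2-SVP in the gas phase of the 2-thienyl member lies 2.0 kcal/mol above that of the hydrogen member.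

Now the two transition states, bond by bond. Bond orders are Wiberg bond orders in the IAO basis, at B3LYP-D3(BJ)/def2-SVP. The thienyl ring stands on C2. The bond to ask about next is C4-C2. In the calculation, C4-C2 at the transition state of the 2-thienyl member, 3.25 Å, is longer than that bond at the transition state of the hydrogen member, 2.31 Å. In terms of bond order, the share of its change in bond order that C4-C2 has made at the transition state of the 2-thienyl member, 10%, is smaller than that at the transition state of the hydrogen member, 30%.

Then the other new bond, C7-C5. Its distances come out like this: C7-C5 at the transition state of the hydrogen member, 2.16 Å, is longer than that bond at the transition state of the 2-thienyl member, 1.85 Å. For its bond order, the share of its change in bond order that C7-C5 has made at the transition state of the hydrogen member, 36%, is smaller than that at the transition state of the 2-thienyl member, 55%.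

Now each member by itself. Inside the 2-thienyl member, at the transition state of the 2-thienyl member, C4-C2 is less advanced than C7-C5. For the hydrogen member's own pair of distances, C4-C2 at the transition state of the hydrogen member, 2.31 Å, is longer than C7-C5, 2.16 Å. The transition state is early in both members.

Where the step ends: the reaction energy in electronic energy between the separate, relaxed molecules of the two sides at ωB97M-V/def2-TZVP//B3LYP-D3(BJ)/def2-SVP in the gas phase for the hydrogen member, -41.0 kcal/mol, and that for the 2-thienyl member, -40.6 kcal/mol, are about the same. A second comparison of the two barriers: the barrier in electronic energy above the separated molecules at B3LYP-D3(BJ)/def2-SVP in the gas phase for the hydrogen member, 18.4 kcal/mol, is higher than that for the 2-thienyl member, 13.8 kcal/mol.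

Does the C4-C2 distance go along with the barrier here?

In this pair the lower barrier in electronic energy above the separated molecules at ωB97M-V/def2-TZVP//B3LYP-D3(BJ)/def2-SVP in the gas phase goes with the shorter C4-C2 distance at the transition state.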